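I start with the two molecules as drawn. The diene is `C[C:5]1=[CH:1][CH:8]=[CH:4]C1`, a five-membered ring. Its diene carbons run C5, C1, C8, C4. C5 bears a methyl group. C4 bears only a hydrogen. The ring methylene joins C4 back to C5. The partner is `N#C[C:7](C#N)=[CH2:3]`. Its C3 is a bare methylene end. Its C7 carries two cyano groups.

Now the fork. Each diene end must bond to one alkene carbon, and there are two ways to pair them. On the meta path C5-C3 forms and C4-C7 forms, which gives `C[C@@:5]12[CH:1]=[CH:8][C@@H:4](C1)[C:7](C#N)(C#N)[CH2:3]2`. On the ortho path C5-C7 forms and C4-C3 forms, which gives `C[C@:5]12[CH:1]=[CH:8][C@H:4]([CH2:3][C:7]1(C#N)C#N)C2`. In both, C1-C8 rises to a double bond. C5-C1 drops to a single bond, C8-C4 drops to a single bond, and the alkene bond between C3 and C7 drops to a single bond as well. In both, the reacting atoms form a ring of six atoms at the transition state. The whole difference is which alkene carbon meets the methyl-bearing C5.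

What would one expect from the structures alone? The forecaster reasoned that the bond to the bare C3 would form well ahead of the bond to C7. It reasoned that the empty frontier orbital of the alkene should be concentrated on C3. The forecaster thought that the methyl group would act as a weak donor and would polarise the filled diene orbital toward the remote end C4. The best overlap should then be C4 with C3, the ortho pairing. The forecaster argued that the meta pairing would have to make its leading bond at C5, where the coefficient should be smaller and the methyl group should stand in the way of C3. The forecaster judged that the bias would be small, since methyl should donate only weakly. The forecaster expected that the ortho path would have the lower barrier, by a clear but limited margin.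

I need energies now, and a convention for them: barriers are counted from the separated molecules; unless something else is named they are given in electronic energy, in the gas phase, at ωB97M-V/def2-TZVP//B3LYP-D3(BJ)/def2-SVP. On the order of the two barriers, the blind forecast that the ortho path would have the lower barrier holds: the barrier in electronic energy above the separated molecules at ωB97M-V/def2-TZVP//B3LYP-D3(BJ)/def2-SVP in the gas phase on the meta path, 6.8 kcal/mol, is higher than that on the ortho path, 3.7 kcal/mol. For the size of the separation, the blind forecast of 1.5 kcal/mol for the gap by which the ortho path would lie below the other, both barriers taken in electronic energy above the separated molecules at ωB97M-V/def2-TZVP//B3LYP-D3(BJ)/def2-SVP in the gas phase, came out 1.6 kcal/mol too small, which counts as a hit.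

I write the difference down once more, plainly: the barrier in electronic energy above the separated molecules at ωB97M-V/def2-TZVP//B3LYP-D3(BJ)/def2-SVP in the gas phase of the meta path lies 3.1 kcal/mol above that of the ortho path. With that, the ortho path is favoured over the meta path, of the paths computed.

Next question: do the products tell the paths apart? In the calculation, the reaction energy in electronic energy between the separate, relaxed molecules of the two sides at ωB97M-V/def2-TZVP//B3LYP-D3(BJ)/def2-SVP in the gas phase on the ortho path, -33.1 kcal/mol, and that on the meta path, -32.2 kcal/mol, are about the same.

I turn to the transition states themselves. One convention comes before anything else: bond orders are Wiberg bond orders in the IAO basis, at B3LYP-D3(BJ)/def2-SVP. Where on the way do the saddle points sit? The computed bond orders say that the transition state is early in both paths. For the average progress, the mean share of their change in bond order that the two forming bonds have made at the ortho transition state, 30%, and that at the meta transition state, 35%, are about the same.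

Now each path bond by bond. On the meta path, C5-C3 has covered 49% of the way to its product bond order at the meta transition state, while C4-C7 has covered 21% of the way to its product bond order. In short, C5-C3 is further along than C4-C7 at the meta transition state. On the ortho path, C4-C3 has covered 48% of the way to its product bond order at the ortho transition state, and C5-C7 has covered 13% of the way to its product bond order. Here C4-C3 is further along than C5-C7 at the ortho transition state. How evenly do the bond changes proceed in each? As one figure per path, the synchronicity at the ortho transition state, 0.42, is smaller than that at the meta transition state, 0.59.

One check remains, the barriers at the level of the geometries: the barrier in electronic energy above the separated molecules at B3LYP-D3(BJ)/def2-SVP in the gas phase on the meta path, 1.7 kcal/mol, is higher than that on the ortho path, -2.9 kcal/mol.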